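Student: How high is the barrier when `[H]/[N:7]=[C:5](\C#N)[O:1][CH2:2][CH3:3]` splits into `C=C` and `N#CC(N)=O`, and what does the transition state look like?

Tutor: Let us begin where the forecaster began, with nothing but the drawn structures. The forecaster pictured a fragmentation through one cyclic transition state. It reasoned that N7 would act as the internal base toward the hydrogen H3 of the ethyl group. The forecaster thought that no charged intermediate would be needed, so the barrier should be of the size usual for thermal eliminations of this cyclic kind.

From there it weighed two effects of the substituents. The forecaster reasoned that an imine nitrogen should accept a proton more readily than a carbonyl oxygen would, which should bring the barrier below that of an ordinary ester. Against this, the forecaster argued that the cyano group on C5 would draw electron density away from N7 and would weaken it as a base. The net result it expected was a barrier somewhat under the ester value.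

For the geometry, the forecaster assumed that a cyclic transition state of this kind would be fairly synchronous. It expected the carbon-oxygen bond to be clearly stretched but not yet gone. The forecaster pictured the hydrogen roughly midway between the carbon that gives it up and the nitrogen that takes it, with the new bond to nitrogen expected to be longer than in the finished amide. With bond orders that should lie near the middle of their range throughout, the forecaster judged that the transition state would be central.

Before any number, read the bookkeeping off the labelled reaction, `[H]/[N:7]=[C:5](\C#N)[O:1][CH2:2][CH3:3]>>[CH2:3]=[CH2:2].N#C[C:5]([NH2:7])=[O:1]`. H3 starts on C3, the methyl end of the ethyl group. C3-H3 breaks, N7-H3 forms, and C2-O1 breaks, which sets ethene free. C3-C2 rises to a double bond, O1-C5 rises to a double bond, and C5-N7 drops to a single bond. The atoms O1, C2, C3, H3, N7 and C5 are the reacting atoms, and at the transition state they form a ring of six atoms.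

Now to the calculation, starting with the geometry. In the optimised structures the bond to oxygen starts with C2-O1 measuring 1.44 Å at the reactant end of the path, and the saddle point has C2-O1 measuring 1.97 Å at the transition state. On this distance, the forecast of 2.00 Å for C2-O1 came out 0.03 Å too long, which counts as a hit. The hydrogen comes next. The bond it leaves is found with C3-H3 measuring 1.10 Å at the reactant end of the path and with C3-H3 measuring 1.32 Å at the transition state. The bond it makes to nitrogen appears with N7-H3 measuring 1.38 Å, to be set beside N7-H3 measuring 1.02 Å at the product end of the path. The blind forecast of 1.35 Å for N7-H3 at the transition state came out 0.03 Å too short, which counts as a hit.

How far has each bond come? A word on the terms: the charges are IAO charges and the bond orders are of Wiberg's kind, in the IAO basis, at B3LYP-D3(BJ)/def2-SVP. For the hydrogen transfer, C3-H3 stands at 50% of its change in bond order at the transition state, and N7-H3 stands at 45% of its change in bond order. For the bond to oxygen, C2-O1 stands at 56% of its change in bond order. Over the ring as a whole, on average the three forming and breaking bonds stand at 50% of their change in bond order, and the computed bond orders yield a synchronicity of 0.94 at the transition state. As for the course of the path, the path runs in one stage. That brings us to the place of the saddle point along it: the blind forecast that the transition state would be central holds: the saddle point is central.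

Last comes your question about the height. The convention is this: unless something else is named, an energy here is an electronic energy at ωB97M-V/def2-TZVP on geometries from B3LYP-D3(BJ)/def2-SVP in the gas phase, and a barrier is counted from the minimum at the reactant end of the path. The two ends of the path are separated by a reaction energy of 4.0 kcal/mol in electronic energy between the minima at the two ends of the path at ωB97M-V/def2-TZVP//B3LYP-D3(BJ)/def2-SVP in the gas phase. The climb to the saddle point comes out as a barrier of 47.2 kcal/mol in electronic energy above the minimum at the reactant end of the path at ωB97M-V/def2-TZVP//B3LYP-D3(BJ)/def2-SVP in the gas phase. Against that value, the blind forecast of 44.0 kcal/mol for the barrier in electronic energy above the minimum at the reactant end of the path at ωB97M-V/def2-TZVP//B3LYP-D3(BJ)/def2-SVP in the gas phase came out 3.2 kcal/mol too low.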